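In `CC(=O)/[CH:4]=[N+:7](/C)[O-:9]`, C4 carries an acetyl group and a double bond to N7, and N7 carries a methyl group and O9, with a positive formal charge on N7 and a negative one on O9. In `C[C:6](CO)=[CH2:8]`, C6 carries a methyl group, a hydroxymethyl group and a double bond to C8, a methylene end. The product as drawn is `CC(=O)[C@H:4]1[N:7](C)[O:9][CH2:8][C@@:6]1(C)CO`. The step drawn here, read from left to right, is a 1,3-dipolar cycloaddition of a nitrone to an alkene. The new bonds C4-C6 and O9-C8 close a ring of five atoms: C4, C6, C8, O9 and N7. C4-N7 drops to a single bond, and C6-C8 drops to a single bond. The transition state is endo, with the carbonyl of the acetyl group s-trans to the reacting C4-N7 double bond.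

The forecaster reasoned that the acetyl group on C4 would make the nitrone a good electrophilic partner for the alkene. The forecaster expected a barrier raised by the quaternary center forming at C6. The forecaster reasoned that the reaction should release energy because two pi bonds would be traded for two sigma bonds. It reasoned that the quaternary center and the lost acetyl conjugation would trim this release.

Now the height of the climb. Unless something else is named, an energy here is an electronic energy at ωB97M-V/def2-TZVP on geometries from B3LYP-D3(BJ)/def2-SVP in the gas phase and a barrier is counted from the separated molecules. The calculation finds a barrier that comes to 15.9 kcal/mol above the separated molecules, in electronic energy at ωB97M-V/def2-TZVP//B3LYP-D3(BJ)/def2-SVP in the gas phase. The blind forecast of 14.0 kcal/mol for the barrier in electronic energy above the separated molecules at ωB97M-V/def2-TZVP//B3LYP-D3(BJ)/def2-SVP in the gas phase turned out 1.9 kcal/mol too low, which counts as a hit.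

Where does that count begin? Counted from the complex of the two partners the barrier in electronic energy at B3LYP-D3(BJ)/def2-SVP in the gas phase is 11.7 kcal/mol higher than counted from the separated molecules. The depth of the complex is no sharp number here: in a double-zeta basis close partners borrow each other's basis functions, and that lowers both the complex and the transition state by a few kcal/mol against the separated molecules. The complex is the minimum at the reactant end of the path, a starting point of its own. That zero carries a barrier that comes to 24.3 kcal/mol above the complex of the two partners, in electronic energy at ωB97M-V/def2-TZVP//B3LYP-D3(BJ)/def2-SVP in the gas phase.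

Next comes the level of theory. Level after level on the same structures (the saddle point and the minima on both sides, from B3LYP-D3(BJ)/def2-SVP), the barrier in electronic energy above the separated molecules in the gas phase reads 9.8 kcal/mol at B3LYP-D3(BJ)/def2-SVP, 9.9 kcal/mol at B3LYP-D3(BJ)/6-31G(d), 13.7 kcal/mol at M06-2X/6-311+G(d,p) and 15.9 kcal/mol at ωB97M-V/def2-TZVP. Two of these readings can be set against the first. With B3LYP-D3(BJ)/def2-SVP as the reference, B3LYP-D3(BJ)/6-31G(d)//B3LYP-D3(BJ)/def2-SVP moves the barrier, counted from the separated molecules, by no more than 0.1 kcal/mol, in electronic energy in the gas phase: the two values count as about the same. With B3LYP-D3(BJ)/def2-SVP as the reference, M06-2X/6-311+G(d,p)//B3LYP-D3(BJ)/def2-SVP gives a barrier, counted from the separated molecules, that is 3.9 kcal/mol higher, in electronic energy in the gas phase.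

The step ends at the closed ring. The minima give a reaction energy that comes to -22.7 kcal/mol between the minima at the two ends of the path, in electronic energy at ωB97M-V/def2-TZVP//B3LYP-D3(BJ)/def2-SVP in the gas phase. The geometry's own method gives a reaction energy that comes to -14.0 kcal/mol between the minima at the two ends of the path, in electronic energy at B3LYP-D3(BJ)/def2-SVP in the gas phase. The separated molecules give a reaction energy that comes to -32.1 kcal/mol between the separate, relaxed molecules of the two sides, in electronic energy at ωB97M-V/def2-TZVP//B3LYP-D3(BJ)/def2-SVP in the gas phase. The blind forecast of -25.0 kcal/mol for the reaction energy in electronic energy between the separate, relaxed molecules of the two sides at ωB97M-V/def2-TZVP//B3LYP-D3(BJ)/def2-SVP in the gas phase turned out 7.1 kcal/mol too high.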